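`COC(OC)[C@@:5]1(C)[CH2:3][O:2][C:1]1=O>>COC(OC)[C:5](C)=[C:1]=O.[CH2:3]=[O:2]`

`C[C@:5]1(c2ccncc2)[CH2:3][O:2][C:1]1=O>>C[C:5](c1ccncc1)=[C:1]=O.[CH2:3]=[O:2]`

The two reactions drawn here belong to one class: read from left to right, each is a [2+2] cycloreversion of a beta-lactone to a ketene and a carbonyl compound.

Same in both: the reactant is a beta-lactone, a four-membered ring of three carbons and one oxygen, with a carbonyl oxygen outside the ring. Going round the ring, the atoms run C1, O2, C3, C5 and back to C1. C1 is the carbonyl carbon, O2 the ring oxygen, C3 a methylene carbon, and C5 a quaternary carbon carrying a methyl group. Two bonds break in each reaction, C5-C3 and O2-C1, and the ring comes apart into two molecules. C5-C1 rises to a double bond, and C3-O2 rises to a double bond. No bond forms between atoms that begin unbonded.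

The one group that changes is the fourth substituent on C5, so it sits directly on an atom that loses a bond. In the dimethoxymethyl member it is a carbon carrying one hydrogen and two methoxy groups. In the 4-pyridyl member it is a pyridine ring, attached through the carbon opposite its nitrogen. Products: formaldehyde from C3 and O2, and a ketene built on C5 and C1, with the methyl group and the changed group both on C5.

Both kinds of energy rest on the geometries computed at B3LYP-D3(BJ)/def2-SVP, and the harmonic frequencies are computed there too; either member's barrier starts from the reactant at its lowest located minimum; all barriers here come from one level, B3LYP-D3(BJ)/def2-SVP, in the gas phase; gaps of 1.0 kcal/mol or less are left uncalled; 298.15 K and 1 atm, ideal gas, are the conditions of the free energies.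

In electronic energy the barrier is 59.3 kcal/mol for the dimethoxymethyl member and 57.0 kcal/mol for the 4-pyridyl member; between the two lies a gap of 2.3 kcal/mol, the 4-pyridyl member being the lower.

For the dimethoxymethyl member the barrier in free energy is 55.2 kcal/mol, for the 4-pyridyl member it is 52.2 kcal/mol; between the two lies a gap of 3.0 kcal/mol, the 4-pyridyl member being the lower.

From electronic energy to free energy the dimethoxymethyl member's barrier moves by -4.1 kcal/mol and the 4-pyridyl member's by -4.8 kcal/mol; the gap, the 4-pyridyl member's barrier less the dimethoxymethyl member's, goes from -2.3 kcal/mol to -3.0 kcal/mol: a move of 0.7 kcal/mol.

Among 170 counted pairs that 138 reactions of the class form, 3.4 kcal/mol is the median size of a barrier's move and 0.5 kcal/mol that of a gap's; eight of ten gaps move by 0.8 kcal/mol or less; among the 129 pairs with a called gap in electronic energy the order is the same in free energy for 115, the other way round for none and too close to call for 14; the count takes in this pair too.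

With a further pair of the class in view, what the gap is in electronic energy serves as the estimate in free energy, and eight of ten stay within 0.8 kcal/mol of that; a single barrier is another matter: its median move, 3.4 kcal/mol, is at least twice the gap's, 0.5 kcal/mol; the 0.8 kcal/mol comes from the spread of the gaps' moves and says nothing of the error of the harmonic treatment.

Here the gap moves by 0.7 kcal/mol, which is within the allowance of 0.8 kcal/mol; the 4-pyridyl member has the lower barrier in electronic energy and in free energy alike: the order holds.

How often such an estimate holds was counted on some computed cases of the class; for further cases it may hold less often.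

Outside that comparison, on the same geometries, the more reliable ωB97M-V/def2-TZVP gives electronic barriers of 63.5 kcal/mol for the dimethoxymethyl member and 64.2 kcal/mol for the 4-pyridyl member. By those values the two barriers are too close to rank. In free energy, by the same corrections as above, they become 59.4 kcal/mol for the dimethoxymethyl member and 59.4 kcal/mol for the 4-pyridyl member, so there the two barriers are too close to rank.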